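`C[C:7]1(C)[O:9][CH:3]=[C:6]1C(=O)C(F)(F)F>>C[C:7](C)=[C:6](C(=O)C(F)(F)F)[CH:3]=[O:9]`

`C[C:7]1(C)[O:9][CH:3]=[C:6]1C#N>>C[C:7](C)=[C:6](C#N)[CH:3]=[O:9]`

Each of the two reactions drawn here, read from left to right, is a four-electron ring opening of a 2H-oxete.

The trifluoroacetyl member has a trifluoroacetyl group on C6 where the cyano member has a cyano group, and that is the single difference between the two drawings. Each reactant holds a four-membered ring with one oxygen. The ring atoms run C7, O9, C3, C6. C7 bears two methyl groups and is bonded to O9; C3 bears one hydrogen and is joined to O9 by a single bond and to C6 by a double bond. In both reactions O9-C7 breaks, no bond forms, and the ring opens at that one place. O9-C3 rises to a double bond, C6-C7 rises to a double bond, and C3-C6 drops to a single bond. The varied group stands on C6, which is an end of C3-C6 and of C6-C7 and the direct neighbour of C7, itself an end of the breaking bond. Each product is an open chain: C3 and O9 make an aldehyde group on C6, C6 also carries the varied group, and a carbon-carbon double bond joins C6 to C7, which bears the two methyl groups.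

A barrier means, for both members, the height above the reactant at its lowest located minimum; at 1.0 kcal/mol or less a gap counts as too close to call; each structure is the one optimised in the gas phase, and the solvent model is laid on it by a single point; the kind of energy and the level stay the same throughout: electronic energy, at B3LYP-D3(BJ)/def2-SVP.

In the gas phase, the trifluoroacetyl member has a barrier of 18.9 kcal/mol and the cyano member one of 22.4 kcal/mol; between the two lies a gap of 3.5 kcal/mol, the trifluoroacetyl member being the lower.

The trifluoroacetyl member's barrier stands at 17.6 kcal/mol and the cyano member's at 20.9 kcal/mol in a conductor-like polarizable continuum model of toluene: the trifluoroacetyl member has the lower one, by 3.3 kcal/mol.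

From the gas phase to the conductor-like model of toluene the trifluoroacetyl member's barrier moves by -1.3 kcal/mol and the cyano member's by -1.5 kcal/mol; the cyano member's barrier less the trifluoroacetyl member's makes a gap of +3.5 kcal/mol before the change and of +3.3 kcal/mol after, a move of 0.2 kcal/mol.

With 368 pairs of 264 reactions of this class counted, the sizes of the moves have these medians: 1.0 kcal/mol for a barrier, 0.2 kcal/mol for a gap; for eight of ten gaps the move is 0.5 kcal/mol or less; of the 296 pairs whose gap is called in the gas phase, the order is kept in the conductor-like model of toluene by 289, turned round by none and too close to call for 7; this pair is one of those counted.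

As for a further pair of this class, the gap in the gas phase stands for the gap in the conductor-like model of toluene, give or take 0.5 kcal/mol in eight cases of ten; a single barrier is another matter: its median move, 1.0 kcal/mol, is at least twice the gap's, 0.2 kcal/mol; these numbers leave aside how near the continuum model comes to the truth.

Here the gap moves by 0.2 kcal/mol and so lies within the 0.5 kcal/mol that eight of ten keep; the pair's order holds: the trifluoroacetyl member has the lower barrier in the gas phase and in the conductor-like model of toluene.

How often such an estimate holds was counted on some computed cases of the class; for further cases it may hold less often.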